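Start with the drawing: `c1coc(C2CC[C:5](=[O+:2][O-:6])[CH2:8]C2)c1>>c1coc([C@H]2CC[C:5]([O:2][OH:6])=[CH:8]C2)c1`. The left-hand molecule has a six-membered carbon ring with a furan ring on one of its carbons. That carbon stands across the ring from C5, which carries the carbonyl oxide: O2 sits on C5 with a formal positive charge, and O6 at the end of the chain has a formal negative charge. C8 is a ring carbon directly beside C5, and it bears H8.

As drawn, from left to right, this step is a 1,4-shift of a hydrogen from the syn alkyl group of a carbonyl oxide to its end oxygen.

The two ends of the drawing say which bonds must change: H8-C8 breaks and H8-O6 forms, C8-C5 rises to a double bond, and C5-O2 drops to a single bond.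

What has to be known before anyone speaks of the barrier of this step? Which kind of energy is meant, and from which zero is it counted? How many different numbers does one and the same saddle point carry?

The convention comes first: here the level is ωB97M-V/def2-TZVP//B3LYP-D3(BJ)/def2-SVP in the gas phase, energies are told in electronic energy and a barrier is measured from the reactant at its lowest located minimum, save where something else is named. On that footing the calculation finds a barrier of 15.3 kcal/mol above the reactant at its lowest located minimum, in electronic energy at ωB97M-V/def2-TZVP//B3LYP-D3(BJ)/def2-SVP in the gas phase.

Is that bare number the one to quote? Take zero-point energy next. The step then shows a barrier of 12.6 kcal/mol above the reactant at its lowest located minimum, in electronic energy with zero-point energy at ωB97M-V/def2-TZVP//B3LYP-D3(BJ)/def2-SVP in the gas phase.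

What of the thermal terms? Here the saddle point stands at a barrier of 12.3 kcal/mol above the reactant at its lowest located minimum, in enthalpy at ωB97M-V/def2-TZVP//B3LYP-D3(BJ)/def2-SVP in the gas phase.

And once temperature and entropy both enter? The step comes out with a barrier of 13.1 kcal/mol above the reactant at its lowest located minimum, in free energy (harmonic, 1 atm) at ωB97M-V/def2-TZVP//B3LYP-D3(BJ)/def2-SVP in the gas phase.

Can every soft vibration be trusted as a harmonic one? The treatment of low modes after Grimme places each vibration's entropy between that of a harmonic oscillator and that of a free rotor, the softer the vibration the closer to the rotor, while zero-point energy and enthalpy stay harmonic. With that treatment the step has a barrier of 13.0 kcal/mol above the reactant at its lowest located minimum, in free energy (low modes after Grimme, 1 atm) at ωB97M-V/def2-TZVP//B3LYP-D3(BJ)/def2-SVP in the gas phase.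

One choice is still open, the standard state. The harmonic treatment now gives a barrier of 13.1 kcal/mol above the reactant at its lowest located minimum, in free energy (harmonic, 1 M) at ωB97M-V/def2-TZVP//B3LYP-D3(BJ)/def2-SVP in the gas phase. The treatment of low modes gives a barrier of 13.0 kcal/mol above the reactant at its lowest located minimum, in free energy (low modes after Grimme, 1 M) at ωB97M-V/def2-TZVP//B3LYP-D3(BJ)/def2-SVP in the gas phase.

Where does the step lead? The path has a reaction energy that comes to -17.1 kcal/mol between the minima at the two ends of the path, in electronic energy at B3LYP-D3(BJ)/def2-SVP in the gas phase. The step has a reaction energy that comes to -19.6 kcal/mol between the minima at the two ends of the path, in electronic energy at ωB97M-V/def2-TZVP//B3LYP-D3(BJ)/def2-SVP in the gas phase.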